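Can you take me through this step from its structures, and tell me what its barrier says about a further step of the same class?

Start with the groups on the reacting atoms, in the reaction as drawn: `C/[N:5]=[N+:8](\C)[N-:6]C(=O)C(F)(F)F.C/[CH:4]=[CH:3]\C>>C[N:5]1[N:8](C)[N:6](C(=O)C(F)(F)F)[C@@H:3](C)[C@H:4]1C`. A methyl group sits on N5 and another on N8, while N6 carries a trifluoroacetyl group, bound through its carbonyl carbon, with the trifluoromethyl group one atom further out. On the other molecule, C3 and C4 each carry one methyl group and one hydrogen, and the two methyl groups stand on the same side of the double bond.

The step drawn here, read from left to right, is a 1,3-dipolar cycloaddition of an azimine to an alkene.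

The azimine is an open chain of three nitrogen atoms with N8 in the middle. N5 is joined to N8 by a double bond, N6 is joined to N8 by a single bond, N8 carries the formal positive charge and N6 the formal negative charge. The alkene is a chain of four carbon atoms, and its double bond lies between the two inner ones, C3 and C4.

Two bonds form, one at each end of the nitrogen chain: N5-C4 joins N5 to the alkene, and N6-C3 joins N6 to it. N5-N8 drops to a single bond. C4-C3 drops to a single bond as well.

The product has a new five-membered ring of three nitrogen atoms and two carbon atoms, and the formal charges of the azimine are gone. N5 now bears a bond to C4, N6 a bond to C3, and C3 and C4 are each stereocentres, with a nitrogen neighbour in the ring.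

One level throughout, B3LYP-D3(BJ)/def2-SVP, geometries and harmonic frequencies included; 298.15 K, ideal gases at 1 atm each; in this class two molecules meet at the saddle point; each barrier is taken from the separated molecules. The Gibbs free energy of activation is the electronic barrier plus the changes in zero-point energy and thermal enthalpy, plus the entropy term, which is minus the temperature times the change in entropy. For this step the calculation gives 4.4 kcal/mol in electronic energy and 20.6 kcal/mol in free energy: its correction is +16.2 kcal/mol. Taken alone the entropy term amounts to +15.4 kcal/mol; joining two freely moving molecules into one unit at the saddle point trades translation and rotation for vibration. Counted over 198 of the class's steps, the correction has a median of +15.4 kcal/mol; the middle four fifths reach from +14.1 kcal/mol to +16.4 kcal/mol; the step told here lies inside that range. An estimate for a further step of the class: its electronic barrier and 15.4 kcal/mol on top, give or take 1.3 kcal/mol; at least four counted steps in five bear that out. Here: 4.4 kcal/mol plus 15.4 kcal/mol makes 19.8 kcal/mol, against 20.6 kcal/mol computed: 0.8 kcal/mol apart, inside the margin. B3LYP-D3(BJ)/def2-SVP puts this step's electronic barrier too low: on the same geometries ωB97M-V/def2-TZVP gives 12.5 kcal/mol.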